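I start with the bonds in `CC(=O)O[C@@H:8]1[C:4](=O)[CH:1]=[C:9]1C>>CC(=O)O/[CH:8]=[C:9](/C)[CH:1]=[C:4]=O`. C4-C8 breaks. C4-C1 rises to a double bond, C9-C8 rises to a double bond, and C1-C9 drops to a single bond. Nothing new forms between atoms that were apart. The drawn reactant has a four-membered ring of C8, C4, C1 and C9. C4 carries the ketone oxygen, C8 carries the acetate oxygen, and C9 carries the methyl group. In the product, an open chain runs from C8 through C9 and C1 to C4.

The step drawn here, read from left to right, is an electrocyclic ring opening of a cyclobutenone to a vinylketene.

I take the saddle point and the minima on both sides as optimised at B3LYP-D3(BJ)/def2-SVP. I keep those geometries. Every other level is a single point on them. How high is the barrier at each level? How far apart do the levels put it? What is the reaction energy at each one?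

I fix one convention before any energy: what follows is electronic energy at B3LYP-D3(BJ)/def2-SVP in the gas phase wherever nothing else is named, with each barrier counted from the reactant at its lowest located minimum.

Shifts come now. I go one level at a time, beginning with the two that keep the geometry's own basis set. Set against B3LYP-D3(BJ)/def2-SVP, B3LYP/def2-SVP//B3LYP-D3(BJ)/def2-SVP moves the barrier, counted from the reactant at its lowest located minimum, by 0.2 kcal/mol, which counts as about the same, both in electronic energy in the gas phase. Next on my list, set against B3LYP-D3(BJ)/def2-SVP, PBE0-D3(BJ)/def2-SVP//B3LYP-D3(BJ)/def2-SVP raises the barrier, counted from the reactant at its lowest located minimum, by 2.8 kcal/mol, both in electronic energy in the gas phase. Now I change the basis set. Set against B3LYP-D3(BJ)/def2-SVP, M06-2X/def2-TZVP//B3LYP-D3(BJ)/def2-SVP raises the barrier, counted from the reactant at its lowest located minimum, by 3.0 kcal/mol, both in electronic energy in the gas phase. One more basis set remains. Set against B3LYP-D3(BJ)/def2-SVP, ωB97X-D/6-311+G(d,p)//B3LYP-D3(BJ)/def2-SVP raises the barrier, counted from the reactant at its lowest located minimum, by 4.8 kcal/mol, both in electronic energy in the gas phase.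

Now the barriers themselves, in the same order. In the calculation, the geometry's own level gives a barrier of 34.5 kcal/mol in electronic energy above the reactant at its lowest located minimum at B3LYP-D3(BJ)/def2-SVP in the gas phase. Beside it I write a barrier of 34.3 kcal/mol in electronic energy above the reactant at its lowest located minimum at B3LYP/def2-SVP//B3LYP-D3(BJ)/def2-SVP in the gas phase. My next entry is a barrier of 37.2 kcal/mol in electronic energy above the reactant at its lowest located minimum at PBE0-D3(BJ)/def2-SVP//B3LYP-D3(BJ)/def2-SVP in the gas phase. With the basis set changed, I note a barrier of 37.4 kcal/mol in electronic energy above the reactant at its lowest located minimum at M06-2X/def2-TZVP//B3LYP-D3(BJ)/def2-SVP in the gas phase. My final barrier entry is a barrier of 39.2 kcal/mol in electronic energy above the reactant at its lowest located minimum at ωB97X-D/6-311+G(d,p)//B3LYP-D3(BJ)/def2-SVP in the gas phase.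

I still owe the third question, so I compare the two ends of the step. I walk the same levels again. I begin with a reaction energy of -5.2 kcal/mol in electronic energy between the separate, relaxed molecules of the two sides at B3LYP-D3(BJ)/def2-SVP in the gas phase. Then I have a reaction energy of -5.2 kcal/mol in electronic energy between the separate, relaxed molecules of the two sides at B3LYP/def2-SVP//B3LYP-D3(BJ)/def2-SVP in the gas phase. After that comes a reaction energy of -0.8 kcal/mol in electronic energy between the separate, relaxed molecules of the two sides at PBE0-D3(BJ)/def2-SVP//B3LYP-D3(BJ)/def2-SVP in the gas phase. The changed basis set brings me to a reaction energy of -4.0 kcal/mol in electronic energy between the separate, relaxed molecules of the two sides at M06-2X/def2-TZVP//B3LYP-D3(BJ)/def2-SVP in the gas phase. I close the list with a reaction energy of -0.2 kcal/mol in electronic energy between the separate, relaxed molecules of the two sides at ωB97X-D/6-311+G(d,p)//B3LYP-D3(BJ)/def2-SVP in the gas phase.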